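Start with the two molecules as drawn. In `CS(=O)(=O)[N:1]=[N+:8]=[N-:2]` a methylsulfonyl group sits on N1, N8 is the central nitrogen of the chain, and N2 is the bare terminal nitrogen. In `C[C:9]#[CH:7]` a methyl group sits on C9, while C7 carries a hydrogen. Each end of the azide chain can therefore be told apart, and so can each end of the alkyne.

Which bonds can form? The chain N1, N8, N2 has two ends and the alkyne has two carbons, so the two molecules can meet in two ways. Every atom of both molecules ends up in the product, and each product holds a five-membered ring of three nitrogens and two carbons. One way is drawn as `CS(=O)(=O)[N:1]=[N+:8]=[N-:2].C[C:9]#[CH:7]>>CS(=O)(=O)[n:1]1[n:8][n:2][cH:7][c:9]1C`. Here N1-C9 forms and N2-C7 forms. This is the path called substituted carbon at substituted nitrogen. In its product, `Cc1cnnn1S(C)(=O)=O`, the carbon with the methyl group stands directly beside the nitrogen with the sulfonyl group.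

The other way is drawn as `CS(=O)(=O)[N:1]=[N+:8]=[N-:2].C[C:9]#[CH:7]>>CS(=O)(=O)[n:1]1[n:8][n:2][c:9](C)[cH:7]1`. Here N1-C7 forms and N2-C9 forms. This is the path called substituted carbon at terminal nitrogen. In its product, `C[c:9]1[cH:7][n:1](S(C)(=O)=O)[n:8][n:2]1`, the carbon with the methyl group stands beside N2, and C7 stands beside N1.

What would one expect from the structures alone? The forecaster reasoned that the sulfonyl group would make the azide strongly electron-poor. It reasoned that the filled pi orbital of the alkyne would then meet the empty orbital of the azide. That empty orbital was mistakenly expected to have its largest lobe on N1; in an azide it is larger on the terminal nitrogen, here N2. The forecaster expected the methyl group to push the filled-orbital density onto C7. On that mistaken picture of the azide, matching the large lobes would then pair N1 with C7 and N2 with C9. The forecaster argued that the rival pairing would also put the two substituents side by side on adjacent ring atoms. It thought that the methyl group would be only a mild donor. The forecaster guessed a definite size for the gap between the barriers. The forecaster expected that the substituted carbon at terminal nitrogen path would have the lower barrier.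

For the energies from here on, unless the sentence names something else, read every energy as electronic energy at ωB97M-V/def2-TZVP on geometries from B3LYP-D3(BJ)/def2-SVP in the gas phase and every barrier as measured from the separated molecules. The blind forecast that the substituted carbon at terminal nitrogen path would have the lower barrier does not hold: the barrier in electronic energy above the separated molecules at ωB97M-V/def2-TZVP//B3LYP-D3(BJ)/def2-SVP in the gas phase on the substituted carbon at terminal nitrogen path, 20.4 kcal/mol, is higher than that on the substituted carbon at substituted nitrogen path, 19.1 kcal/mol. On the size of the gap, the blind forecast of 2.0 kcal/mol for the gap by which the substituted carbon at terminal nitrogen path would lie below the other, both barriers taken in electronic energy above the separated molecules at ωB97M-V/def2-TZVP//B3LYP-D3(BJ)/def2-SVP in the gas phase, came out 3.3 kcal/mol too large.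

Where does this leave the two paths? The substituted carbon at substituted nitrogen path is favoured over the substituted carbon at terminal nitrogen path, of the paths computed. In numbers, the barrier in electronic energy above the separated molecules at ωB97M-V/def2-TZVP//B3LYP-D3(BJ)/def2-SVP in the gas phase of the substituted carbon at terminal nitrogen path lies 1.3 kcal/mol above that of the substituted carbon at substituted nitrogen path.

The next question concerns the two transition states, in each of which the reacting atoms form a ring of five atoms. The bond orders are of Wiberg's kind, in the IAO basis, at B3LYP-D3(BJ)/def2-SVP. Where on the way from reactants to product do these structures stand? The transition state is early in both paths.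

How far has each new bond come? N1-C9 has made 18% of its change in bond order at the transition state of the substituted carbon at substituted nitrogen path, and N2-C7 has made 26% of its change in bond order. On the rival path the same question has this reply: N1-C7 has made 23% of its change in bond order at the transition state of the substituted carbon at terminal nitrogen path, and N2-C9 has made 23% of its change in bond order. N2-C9 and N1-C7 are about equally far along at the transition state of the substituted carbon at terminal nitrogen path.

Do the two transition states differ in the bonding done overall? The mean share of their change in bond order that the two forming bonds have made at the transition state of the substituted carbon at substituted nitrogen path, 22%, and that at the transition state of the substituted carbon at terminal nitrogen path, 23%, are about the same.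

And how evenly is that bonding shared between the two new bonds? The synchronicity at the transition state of the substituted carbon at terminal nitrogen path, 0.99, is larger than that at the transition state of the substituted carbon at substituted nitrogen path, 0.82.

What about the products? The reaction energy in electronic energy between the separate, relaxed molecules of the two sides at ωB97M-V/def2-TZVP//B3LYP-D3(BJ)/def2-SVP in the gas phase on the substituted carbon at substituted nitrogen path, -65.4 kcal/mol, and that on the substituted carbon at terminal nitrogen path, -65.7 kcal/mol, are about the same.

One remaining comparison concerns the method that supplied the geometries: the barrier in electronic energy above the separated molecules at B3LYP-D3(BJ)/def2-SVP in the gas phase on the substituted carbon at substituted nitrogen path, 12.7 kcal/mol, is lower than that on the substituted carbon at terminal nitrogen path, 14.6 kcal/mol.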